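In `CC(C)[C:5](C(C)C)=[CH:2][CH2:3][N:1]=[N+:6]=[N-:4]>>CC(C)[C:5](C(C)C)([CH:2]=[CH2:3])[N:4]=[N+:6]=[N-:1]`, N4-C5 forms. N1-C3 breaks in the same step. As drawn, from left to right, this step is a [3,3]-sigmatropic shift of an allylic azide (Winstein rearrangement). The reactant is an open-chain azide: N1 is the nitrogen bonded to carbon, here the methylene C3, and it is linked through the central N6 to the terminal N4. N4 carries the formal negative charge and N6 the formal positive one. C3 is joined to C2, a carbon with one hydrogen, and C2 is doubly bonded to C5. C5 bears two isopropyl groups and no hydrogen. In the product the azide group is attached through N4 to C5, and N1 is the terminal nitrogen with the formal negative charge. C2-C5 drops to a single bond, and C3-C2 rises to a double bond, which makes C3 a terminal methylene of a vinyl group. The four neighbours of C5 in the product are N4, C2 and one carbon from each isopropyl group. A barrier is counted from the reactant at its lowest located minimum; the structures are the gas-phase ones throughout, and a solvent model is laid on them in single-point calculations; every barrier here is an electronic energy at B3LYP-D3(BJ)/def2-SVP. This step's barrier is 23.3 kcal/mol in the gas phase and 22.5 kcal/mol in a conductor-like polarizable continuum model of toluene; that makes a shift of -0.8 kcal/mol. In the class as counted, 140 steps, the median of the shifts is -0.9 kcal/mol, and -1.4 kcal/mol to -0.4 kcal/mol is the span of eight in ten; this step, itself counted, lies within that span. For a further step that belongs to this class, the estimate of the barrier in the conductor-like model of toluene is the value in the gas phase less 0.9 kcal/mol, plus or minus 0.5 kcal/mol (so far does the span reach from its median); the margin takes up the spread of the shift: how near a continuum model comes to a real solvent is another matter; more than half of the median shift is margin here (0.5 kcal/mol of 0.9 kcal/mol): the direction carries to a further step, the size much less so. Worked through for this step, 23.3 kcal/mol less 0.9 kcal/mol equals 22.4 kcal/mol, beside 22.5 kcal/mol computed in the conductor-like model of toluene; the gap, 0.1 kcal/mol, lies inside the margin; the barrier in the gas phase, left as it is, lies 0.8 kcal/mol from the value computed in the conductor-like model of toluene.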